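Student: If I only know which bonds change in this methyl shift, how high a barrier can I read off from related reactions, and how well does that reading do?

Tutor: Let us begin with the molecule itself. The reactant is `[H]/N=[C:1](\C[O:2][CH3:4])[N:7](C)C`. The carbon C1 carries three things: an imine nitrogen, a dimethylamino nitrogen N7, and a methylene group that leads on to the ether oxygen O2. On O2 sits the methyl carbon C4. The product is `[H]/N=[C:1](\C[O-:2])[N+:7](C)(C)[CH3:4]`. Comparing the two drawings, C4 has left the oxygen and now sits on N7. So C4-O2 breaks and C4-N7 forms. The drawing of the product has a negative formal charge on O2 and a positive one on N7, which now bears three methyl groups, and both charges stay within one molecule. Count the atoms that the moving methyl group has to bridge: C4, O2, the methylene carbon, C1 and N7. At the transition state the reacting atoms form a ring of five atoms.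

Now, with which reactions may we compare it? The class is defined by the bonds that form, break and change their bond order (C4-N7 forms, C4-O2 breaks, and N7-C1 changes its bond order), by one reactant molecule and by the RGD1 data set, computed anew at B3LYP-D3(BJ)/def2-SVP; nothing else is shared by rule. The numbers of the class are counted over the 32 reactions of this class from the RGD1 data set that we have computed anew, each with a path of our own that joins its two ends.

Before we look at energies, ask about geometry: how long is the breaking bond when the methyl carbon is in flight? Among these relatives the calculations show a median C4-O2 length of 1.76 Å at the transition states of the class, spanning from a 10th-percentile C4-O2 length of 1.65 Å to a 90th-percentile C4-O2 length of 2.04 Å. What does that give for our case? For the breaking bond, the class card's estimate of 1.71 Å for C4-O2 at the transition state, made without this reaction, came out 0.43 Å too short. For the forming bond, the class card's estimate of 1.61 Å for C4-N7 at the transition state, made without this reaction, came out 0.42 Å too short. The optimised saddle point of this reaction itself has lengths of 2.03 Å for C4-N7 and 2.14 Å for C4-O2 at the transition state. As for its place along the path, the saddle point is central.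

Now we need energies, and a convention comes with them: unless something else is named, an energy here is an electronic energy at ωB97M-V/def2-TZVP on geometries from B3LYP-D3(BJ)/def2-SVP in the gas phase, and a barrier is counted from the minimum at the reactant end of the path. How high do the relatives climb? Their calculations yield a median barrier of the class of 52.5 kcal/mol in electronic energy above the minimum at the reactant end of the path. That number is a median, and it is not this reaction's barrier. The other end of their paths is described by a median reaction energy of the class of 21.4 kcal/mol in electronic energy.

What happens when this median is carried over to our molecule? Here the class card's estimate of 52.5 kcal/mol for the barrier in electronic energy above the minimum at the reactant end of the path at ωB97M-V/def2-TZVP//B3LYP-D3(BJ)/def2-SVP in the gas phase, made without this reaction, came out 26.7 kcal/mol too low. How trustworthy is such a carried-over value in this set of reactions? The test of the procedure on itself gives a mean absolute error of 7.2 kcal/mol for the card's own estimate of the barrier in electronic energy (the median of the other members), each member left out in turn, and for 28% of the members the left-out estimate lies within two kcal/mol of the calculated barrier.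

Finally, the values that belong to this reaction alone. For the charge-separated product the computed path ends with a reaction energy of 44.0 kcal/mol in electronic energy between the minima at the two ends of the path at ωB97M-V/def2-TZVP//B3LYP-D3(BJ)/def2-SVP in the gas phase. And for the methyl transfer from O2 to N7 the calculation finds a barrier of 79.2 kcal/mol in electronic energy above the minimum at the reactant end of the path at ωB97M-V/def2-TZVP//B3LYP-D3(BJ)/def2-SVP in the gas phase.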